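Let me begin with what the forecaster could see, and what not. It saw the drawn structures, the bonds that change, the method and the medium. It saw no number from the calculation. You can look at the same drawing: `N#C[CH:9](N)[O:2][NH:5][CH3:3]>>N#C[C:9](=[NH2+])[O:2][NH-:5].[CH4:3]`. In the reactant `[CH3:3][NH:5][O:2][CH:9](N)C#N`, C9 bears H9, an amino group and a cyano group, and it is tied through O2 and N5 to the methyl carbon C3. On the product side you find methane, `[CH4:3]`, beside `N#C[C:9](=[NH2+])[O:2][NH-:5]`. What has to change between the two pictures? C3-H9 forms. C3-N5 breaks. C9-H9 breaks. The five reacting atoms C9, O2, N5, C3 and H9 make up the ring of the transition state.

Now the forecast. The forecaster pictured H9 being handed to the methyl carbon as a hydride, with N5 as an anionic leaving group. It reasoned that hydride should be a poor nucleophile at a saturated carbon. The forecaster thought the cyano group would weaken the donor further. It reasoned that the nitrogen anion would have nothing to spread its charge over, and that the separated charges would go uncompensated with no solvent around. The forecaster judged that the amino group would help only a little against that cost. From this it expected a very costly step. It also expected a transition state close in character to the charge-separated product, with the new bond to H9 largely made and the bond from the methyl carbon to nitrogen well stretched.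

What does the saddle point look like? The calculation gives lengths of 1.38 Å for C3-H9 and 2.30 Å for C3-N5 and 1.37 Å for C9-H9 at the transition state. A word on definitions comes next: the charges are IAO charges and the bond orders are of Wiberg's kind, in the IAO basis, at B3LYP-D3(BJ)/def2-SVP on the data set's geometries. On the forming bond, C3-H9 has made 49% of its change in bond order at the transition state. On the two breaking bonds, C3-N5 has made 59% of its change in bond order, and C9-H9 has made 51% of its change in bond order. You can set these two side by side as well: the bond order of C3-N5 at the transition state, 0.42, and that of C9-H9, 0.44, are about the same. For the whole set, on average the three forming and breaking bonds stand at 53% of their change in bond order at the transition state. And where does the charge sit? The calculation puts a charge of -0.26 e on N5 and a charge of -0.48 e on C3.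

Now you need energies, and a convention for them: what follows is electronic energy at B3LYP-D3/TZVP in the gas phase wherever nothing else is named, with each barrier counted from the reactant as the data set optimised it on its own. Bond orders and charges are ours, at B3LYP-D3(BJ)/def2-SVP on the geometries of the RGD1 data set; the energies are that set's own, at B3LYP-D3/TZVP; the set assigned the saddle point to this reaction with a trained classifier, and it reports no path followed from it at a DFT level. How high is the climb? The calculation gives a barrier of 80.1 kcal/mol in electronic energy at B3LYP-D3/TZVP in the gas phase (above the reactant as the data set optimised it on its own). For the two sides it gives a 29.1 kcal/mol reaction energy in electronic energy at B3LYP-D3/TZVP in the gas phase (between the molecules of the two sides, each as the data set optimised it on its own). For the way back it gives a 51.0 kcal/mol reverse barrier in electronic energy at B3LYP-D3/TZVP in the gas phase (above the separate products, each as the data set optimised it on its own).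

That leaves the verdicts, item by item. On the barrier: the blind forecast of 75.0 kcal/mol for the barrier in electronic energy at B3LYP-D3/TZVP in the gas phase (above the reactant as the data set optimised it on its own) was 5.1 kcal/mol too low. On the forming bond: the blind forecast of 1.45 Å for C3-H9 at the transition state was 0.07 Å too long, which counts as a hit. On the bond to nitrogen: the forecast of 2.00 Å for C3-N5 was 0.30 Å too short. On the character of the saddle point: the blind forecast that the transition state would be late does not hold: the transition state is central.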